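`C[C:8]([CH:9]=[CH2:7])=[CH2:3].[CH2:1]=[S:2]`

A methyl group sits on C8, right beside the diene end C3, in `C[C:8]([CH:9]=[CH2:7])=[CH2:3].[CH2:1]=[S:2]>>C[C:8]1=[CH:9][CH2:7][S:2][CH2:1][CH2:3]1`. The step drawn here, read from left to right, is a hetero-Diels-Alder reaction of a diene with a thiocarbonyl compound. The diene `[CH2:7]=[CH:9][C:8](=[CH2:3])C` has that methyl as its one substituent. Its two ends differ: C3 stands beside the methyl-bearing carbon, and C7 stands beside C9, an unsubstituted carbon. The partner `[CH2:1]=[S:2]` has no substituent at all: C1 is a bare methylene group, double-bonded to the sulfur S2. The two ends of that double bond differ as well, one being carbon and the other sulfur. On the product side stands one molecule, `C[C:8]1=[CH:9][CH2:7][S:2][CH2:1][CH2:3]1`, a six-membered ring with one sulfur atom in it. Two bonds are new. C3-C1 forms between the methyl-side end of the diene and the carbon of the partner, and C7-S2 forms between the other end of the diene and the sulfur. No connection between two atoms is gone. C3-C8, C9-C7 and C1-S2 each drop to a single bond, and C8-C9 rises to a double bond. Both reaction energies are differences between the separate, relaxed molecules of the two sides, product side less reactant side; throughout this class two molecules become one; geometries, harmonic frequencies and energies are all computed at B3LYP-D3(BJ)/def2-SVP in the gas phase. This step's reaction energy: -46.9 kcal/mol in electronic energy, -41.8 kcal/mol with zero-point energy; the correction is +5.1 kcal/mol. Zero-point energy is what vibrations hold even at absolute zero, and the correction is its change from the reactant side to the product side; one molecule made from two has more vibrations than the two had together. For the 30,156 computed steps of whatever class in which two molecules become one, the largest with 28 non-hydrogen atoms, the median correction is +4.5 kcal/mol, four in five from +3.4 kcal/mol to +5.6 kcal/mol; without a class to go by, the rule by the count of molecules gives the estimate: the electronic reaction energy plus 4.5 kcal/mol, with a margin of 1.1 kcal/mol. That count is mostly of cycloadditions, though, and a whole class of any kind can lie outside its margin. The 160 steps counted for this class have their median correction at +3.9 kcal/mol, and four in five of the corrections lie between +3.1 kcal/mol and +4.7 kcal/mol; this step's own correction lies over that range. The class's rule gives a further step's reaction energy with zero-point energy as its electronic reaction energy plus 3.9 kcal/mol, and its margin is 0.8 kcal/mol (how far that range reaches from its median: at least four in five of the counted steps stay within that margin); what the margin covers is the correction's spread, not the error of a reaction energy. For this step the estimate by the count of molecules is -42.4 kcal/mol, the computed value -41.8 kcal/mol: 0.6 kcal/mol away, inside the count's margin of 1.1 kcal/mol. The class's rule, worked likewise: -46.9 kcal/mol plus 3.9 kcal/mol gives -43.0 kcal/mol, and that lies 1.2 kcal/mol from the computed -41.8 kcal/mol, outside the class's margin of 0.8 kcal/mol; of the two the rule by the count of molecules lands nearer.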